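`C[C:3]1=[CH:7][C:2](=O)[C@:5]1(C)c1ccoc1`

The bonds that have to change here are C2-C5, C2-C7, C3-C5 and C7-C3, all of them between labelled carbons: `C[C:3]1=[CH:7][C:2](=O)[C@:5]1(C)c1ccoc1>>C/[C:3]([CH:7]=[C:2]=O)=[C:5](\C)c1ccoc1`. The step drawn here, read from left to right, is an electrocyclic ring opening of a cyclobutenone to a vinylketene.

The starting material is a four-membered carbon ring holding one ketone and one ring double bond. Going round it by label, C2 is the ketone carbon, with its oxygen attached by a double bond. C7 stands next to it and is the one ring carbon with a hydrogen. C3 is the other alkene carbon and carries a methyl group. C5 links C3 back to C2 and is the one ring carbon with four single bonds. It is a stereocentre: besides its two ring neighbours it carries a methyl group and a furan ring, attached through the furan carbon next but one to the furan oxygen.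

The furan ring, the two methyl groups, the hydrogen on C7 and the ketone oxygen all stay attached where they are. The one connection lost is a ring bond: C2-C5 breaks, and the four-membered ring is gone with it. No pair of atoms gains a new connection. The other three changes are changes of bond order between carbons that stay joined. C7-C3 drops to a single bond. C2-C7 rises to a double bond. C3-C5 rises to a double bond.

The product is an open chain, and two units in it are new: a ketene at C2 and C7, and an alkene at C3 and C5 with a methyl group on each carbon and the furan ring on C5. As drawn, the two methyl groups stand cis across that alkene, and C5 is no longer a stereocentre.

B3LYP-D3(BJ)/def2-SVP for energies, geometries and harmonic frequencies alike, an ideal gas at 298.15 K and 1 atm; in this class one molecule passes through the saddle point, and barriers count from the minimum at the reactant end of the path. Added here are the changes in zero-point energy and thermal enthalpy and the entropy term, which is minus the temperature times the change in entropy. In electronic energy 27.3 kcal/mol, in free energy 24.9 kcal/mol: this reaction's correction comes to -2.4 kcal/mol. By itself the entropy term is -0.5 kcal/mol: on one molecule's way to the saddle point, translation and nearly all rotation stay as they were. 96 reactions counted for the class: a median correction of -1.4 kcal/mol, four in five between -2.0 kcal/mol and -1.0 kcal/mol; here it lies under that range. A margin of 0.6 kcal/mol around the electronic barrier less 1.4 kcal/mol took in at least four in five of these reactions: keep it for a further reaction. Here: 25.9 kcal/mol with the median correction, 24.9 kcal/mol by the calculation: 1.0 kcal/mol apart, outside the margin.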